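Look at the drawing with me: `N#Cc1ccc([C:3]2=[CH:8][C@H:1]3O[C@@H:4]2[CH:9]=[CH:2]3)cc1>>N#Cc1ccc(-[c:3]2[cH:8][cH:1]o[cH:4]2)cc1.[CH:2]#[CH:9]`. Which groups sit on the reacting atoms? The ring oxygen bridges C1 and C4, the two carbons whose bonds to the alkene unit C9-C2 are about to go. C4 is bonded to C3, and C3 carries the aryl ring with its para cyano group. C8, the other end of the double bond C8-C3, is bonded to C1 and bears one hydrogen. C1, C8, C3, C4 and the oxygen form a five-membered ring. C1-C2 and C4-C9 break, C2 and C9 leave as the alkyne, and the five-membered ring remains as the furan.

As drawn, from left to right, this step is a retro-Diels-Alder loss of an alkyne from a 7-oxanorbornadiene to a furan.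

What would you expect from the structures alone? The forecaster reasoned that unsubstituted acetylene gains no stabilisation from substituents. It expected the barrier to sit clearly above those of steps that expel activated alkynes. For the overall energy, the forecaster reasoned that the new furan ring and the release of the bicyclic skeleton should roughly balance the cost of free acetylene. It expected the step to end slightly uphill, with the aryl conjugation keeping the cost from growing.

So how high is the climb? Unless something else is named, an energy here is an electronic energy at ωB97M-V/def2-TZVP on geometries from B3LYP-D3(BJ)/def2-SVP in the gas phase, and a barrier is counted from the reactant at its lowest located minimum. For this step the calculation finds a barrier of 41.5 kcal/mol in electronic energy above the reactant at its lowest located minimum at ωB97M-V/def2-TZVP//B3LYP-D3(BJ)/def2-SVP in the gas phase. The blind forecast of 33.0 kcal/mol for the barrier in electronic energy above the reactant at its lowest located minimum at ωB97M-V/def2-TZVP//B3LYP-D3(BJ)/def2-SVP in the gas phase lies 8.5 kcal/mol under the calculated value.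

Now walk through the other kinds of energy. Zero-point energy comes in next, and you arrive at a barrier of 38.3 kcal/mol in electronic energy with zero-point energy above the reactant at its lowest located minimum at ωB97M-V/def2-TZVP//B3LYP-D3(BJ)/def2-SVP in the gas phase. Passing to enthalpy brings a barrier of 38.9 kcal/mol in enthalpy above the reactant at its lowest located minimum at ωB97M-V/def2-TZVP//B3LYP-D3(BJ)/def2-SVP in the gas phase.

What is the free energy of activation? It is the gap between the saddle point and the reactant once enthalpy and entropy are both counted. Here you find a barrier of 37.7 kcal/mol in free energy (harmonic, 1 atm) above the reactant at its lowest located minimum at ωB97M-V/def2-TZVP//B3LYP-D3(BJ)/def2-SVP in the gas phase. And the low modes? Their treatment yields a barrier of 37.8 kcal/mol in free energy (low modes after Grimme, 1 atm) above the reactant at its lowest located minimum at ωB97M-V/def2-TZVP//B3LYP-D3(BJ)/def2-SVP in the gas phase. And the standard state? Changing it gives a barrier of 37.7 kcal/mol in free energy (harmonic, 1 M) above the reactant at its lowest located minimum at ωB97M-V/def2-TZVP//B3LYP-D3(BJ)/def2-SVP in the gas phase. With both changes in place you have a barrier of 37.8 kcal/mol in free energy (low modes after Grimme, 1 M) above the reactant at its lowest located minimum at ωB97M-V/def2-TZVP//B3LYP-D3(BJ)/def2-SVP in the gas phase.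

Where does the step lead? The path ends with a reaction energy in electronic energy between the minima at the two ends of the path at ωB97M-V/def2-TZVP//B3LYP-D3(BJ)/def2-SVP in the gas phase that comes to 13.3 kcal/mol. The geometry level gives a reaction energy in electronic energy between the minima at the two ends of the path at B3LYP-D3(BJ)/def2-SVP in the gas phase that comes to 11.5 kcal/mol. Then comes a reaction energy in electronic energy between the separate, relaxed molecules of the two sides at ωB97M-V/def2-TZVP//B3LYP-D3(BJ)/def2-SVP in the gas phase that comes to 16.2 kcal/mol. The blind forecast of 4.0 kcal/mol for the reaction energy in electronic energy between the separate, relaxed molecules of the two sides at ωB97M-V/def2-TZVP//B3LYP-D3(BJ)/def2-SVP in the gas phase lies 12.2 kcal/mol under the calculated value.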